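Which bonds have to be made and broken in `C[C:7](C)([S@@+:9](c1ccco1)[CH2-:6])[CH3:1]>>c1coc([S:9][CH3:6])c1.C[C:7](C)=[CH2:1]`? As drawn, from left to right, this step is an alpha',beta elimination of a free sulfonium ylide over five centres, the ylide carbon taking the beta hydrogen, giving an alkene and a sulfide.

Which atoms carry these changes? H1-C6 forms, while H1-C1 and C7-S9 break. C1-C7 rises to a double bond.

What does the reactant `[CH2-:6][S@+:9](c1ccco1)[C:7](C)(C)[CH3:1]` hold at these atoms? Sulfur S9 is bonded to three carbons: C6, C7 and a ring carbon of a furan, a five-membered ring with one oxygen. S9 carries the formal positive charge and is a stereocentre. C6 is a methylene carbon with two hydrogens and the formal negative charge. C7 belongs to a tert-butyl group: it bears two methyl groups beside C1, itself a methyl carbon holding H1.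

What is new in the products? The sulfide `[CH3:6][S:9]c1ccco1` has a neutral S9, and C6 is now a methyl carbon holding the former H1. The alkene `[CH2:1]=[C:7](C)C` has C1 as its methylene end, and C7 keeps its two methyl groups at the other end of the new double bond.

Gas phase, electronic energies, barriers from the reactant at its lowest located minimum; the geometries come from B3LYP-D3(BJ)/def2-SVP. This step's barrier reads 8.8 kcal/mol at B3LYP/def2-SVP and 9.3 kcal/mol at B3LYP-D3(BJ)/def2-SVP, a move by +0.5 kcal/mol. The moves of 62 steps computed alike in its class have the median +0.2 kcal/mol; between -0.9 kcal/mol and +0.8 kcal/mol fall eight of ten moves: this step lies inside that span. The class's median move is small, +0.2 kcal/mol, so it is the allowance that counts; the B3LYP-D3(BJ)/def2-SVP barrier of a next step computed alike is estimated from its B3LYP/def2-SVP barrier by adding the class's median, and 1.1 kcal/mol is the allowance: no fewer than eight of ten counted steps lay within the allowance. If nothing is added, this step's barrier at B3LYP/def2-SVP is 0.5 kcal/mol off the one at B3LYP-D3(BJ)/def2-SVP; counting the median in, the sum is 9.0 kcal/mol, the distance 0.3 kcal/mol: within the allowance. The 62 steps counted include this step. On the same geometries the more reliable ωB97M-V/def2-TZVP gives this step a barrier of 19.0 kcal/mol.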